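The ketene `C[C:7](C)=[C:6]=O` carries two methyl groups on C7, the end carbon of its cumulated double bonds, and its oxygen on C6. The alkyne `C[C:4]#[C:9]c1ccco1` has two different substituents: a methyl group sits on C4, and a furan ring, attached through the ring carbon next to its oxygen, sits on C9. On the product side these two molecules stand as the single molecule `C[C:7]1(C)[C:6](=O)[C:9](c2ccco2)=[C:4]1C`.

As drawn, from left to right, this step is a [2+2] cycloaddition of a ketene with an alkyne to a cyclobutenone.

Two new carbon-carbon bonds are present in the product. C7-C4 forms between the ketene carbon with the two methyl groups and the alkyne carbon with the one methyl group. C6-C9 forms between the central ketene carbon and the alkyne carbon with the furan ring. C7-C6, a double bond in the ketene, drops to a single bond. C9-C4, a triple bond in the alkyne, is a double bond in the product. C7 becomes a quaternary ring carbon with both methyl groups on it. C6, which held two double bonds in the ketene, is a ketone carbon in the product. The furan ring stands on an alkene carbon that is also bonded to this ketone carbon. The new ring of the product has four members.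

The two reaction energies told here are taken between the separate, relaxed molecules of the two sides, as the product side's energy less the reactant side's; in this class two molecules become one; the geometries, the harmonic frequencies and the energies all come from one level, B3LYP-D3(BJ)/def2-SVP in the gas phase.

A correction of +3.7 kcal/mol leads from this step's reaction energy of -49.5 kcal/mol in electronic energy to -45.8 kcal/mol with zero-point energy.

Zero-point energy is what vibrations hold even at absolute zero; two molecules end as one, so free motion has turned into further vibrations, and the product side holds more zero-point energy.

Leaving the class aside and counting all 22,029 computed steps in which two molecules become one, none larger than 28 non-hydrogen atoms, the correction has a median of +4.5 kcal/mol, and four in five lie between +3.4 kcal/mol and +5.6 kcal/mol; without a class to go by, the estimate is the electronic reaction energy plus 4.5 kcal/mol, give or take 1.1 kcal/mol. That count is mostly of cycloadditions, though, and a whole class of any kind can lie outside its margin.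

Counting this class alone, 76 steps give a median correction of +4.0 kcal/mol, four in five between +3.5 kcal/mol and +5.2 kcal/mol; the step told here stands inside that range.

To estimate the reaction energy with zero-point energy of a further step of this class, add 4.0 kcal/mol to its electronic reaction energy and allow 1.2 kcal/mol, that range's farthest reach from its median; it is the correction's spread that the margin measures: how accurate the reaction energy is at this level is another matter.

For this step the count of molecules alone leads to -45.0 kcal/mol, the calculation to -45.8 kcal/mol: a gap of 0.8 kcal/mol, inside the count's margin of 1.1 kcal/mol.

The class's rule, worked likewise: -49.5 kcal/mol plus 4.0 kcal/mol gives -45.5 kcal/mol, 0.3 kcal/mol from the computed -45.8 kcal/mol, inside the class's margin of 1.2 kcal/mol; on this step the class's rule is the closer of the two.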